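Let us begin with what the forecaster has in front of it. It sees the drawn structures, the list of bonds that change, the level and the medium. It cannot see a single number from the calculation: no energy, no length at the saddle point, no bond order. We pick up a marker and work from the drawing.

We write the step on the board, labels and all: `C[C@@H:9]1[CH:8]=[C:2](Br)[CH2:6][N:4]=[N:7]1>>C/[CH:9]=[CH:8]\[C:2](Br)=[CH2:6].[N:4]#[N:7]`

As drawn, from left to right, this step is a retro-Diels-Alder loss of dinitrogen from a 3,6-dihydropyridazine to a diene.

Read the left side slowly. The reactant is a six-membered ring. Going round it we meet C9, C8, C2, C6, N4, N7 and then C9 again. C9 carries a methyl group and a hydrogen, C2 carries the bromine, and C6 is a methylene. C8-C2 is drawn as a double bond, and so is N4-N7. On the right stand an open-chain diene and dinitrogen. Two bonds break, C9-N7 and C6-N4. C9-C8 rises to a double bond, C2-C6 rises to a double bond, C8-C2 drops to a single bond, and N4-N7 rises to a triple bond.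

That much anyone can read off the drawing. Now comes the reasoning built on it. The forecaster reasoned that dinitrogen would be an exceptionally good leaving fragment and that the conjugated diene would make the step strongly downhill. From this it expected a transition state reached early, with the ring still recognisable and the two breaking bonds only moderately stretched. The forecaster argued that the two breaking bonds would differ. It reasoned that the methyl group on C9 would stabilise the partial radical character developing there. C6 should have no such help as an unsubstituted methylene. The forecaster judged that the bromine on C2 would not directly help C6 let go. The forecaster expected C9-N7 to run ahead and be the longer of the two at the saddle, with C6-N4 lagging behind. The forecaster concluded that the strong drive, the leaving fragment and the alkyl bias would together settle the height of the barrier.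

Now we turn to the calculation, and we fix our terms. What follows is electronic energy with zero-point energy at ωB97M-V/def2-TZVP on geometries from B3LYP-D3(BJ)/def2-SVP in the gas phase wherever nothing else is named, with each barrier counted from the reactant at its lowest located minimum.

Start with the balance of the whole step: the calculation has a reaction energy of -39.8 kcal/mol in electronic energy with zero-point energy between the separate, relaxed molecules of the two sides at ωB97M-V/def2-TZVP//B3LYP-D3(BJ)/def2-SVP in the gas phase.

The height of the crossing comes next, and the computed path has a barrier of 14.1 kcal/mol in electronic energy with zero-point energy above the reactant at its lowest located minimum at ωB97M-V/def2-TZVP//B3LYP-D3(BJ)/def2-SVP in the gas phase.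

The blind forecast of 28.0 kcal/mol for the barrier in electronic energy with zero-point energy above the reactant at its lowest located minimum at ωB97M-V/def2-TZVP//B3LYP-D3(BJ)/def2-SVP in the gas phase came out 13.9 kcal/mol too high.

Now the bond at C9. Along the computed path we have C9-N7 measuring 1.50 Å at the reactant end of the path and C9-N7 measuring 1.83 Å at the transition state.

The forecast of 2.27 Å for C9-N7 came out 0.44 Å too long.

Across the ring, at C6, the optimised structures give C6-N4 measuring 1.50 Å at the reactant end of the path and C6-N4 measuring 1.88 Å at the transition state.

The forecast of 2.10 Å for C6-N4 came out 0.22 Å too long.

Side by side, C9-N7 at the transition state, 1.83 Å, is shorter than C6-N4, 1.88 Å.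

Lengths are one ruler and bond orders are another. By bond order is meant the Wiberg bond order in the IAO basis, by charge the IAO charge, at B3LYP-D3(BJ)/def2-SVP. The two carbon-nitrogen bonds stand at a bond order of 0.56 for C9-N7 at the transition state and a bond order of 0.55 for C6-N4. The carbon frame shows a bond order of 1.25 for C9-C8, a bond order of 1.29 for C2-C6 and a bond order of 1.55 for C8-C2. The nitrogen pair carries a bond order of 2.38 for N4-N7.

Now the charges, atom by atom. On C9 we find a charge of -0.03 e on C9 at the reactant end of the path beside a charge of -0.05 e on C9 at the transition state. C6 shows a charge of -0.19 e on C6 at the reactant end of the path beside a charge of -0.23 e on C6 at the transition state. For N4 the pair is a charge of -0.10 e on N4 at the reactant end of the path and a charge of -0.06 e on N4 at the transition state. N7 has a charge of -0.10 e on N7 at the reactant end of the path and a charge of -0.07 e on N7 at the transition state.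

Last comes the shape of the path, and where on it the crossing lies. The path has a single stage, and along the path C6-N4 and C9-N7 change together. C9-N7 stands at 41% of its change in bond order at the transition state, and C6-N4 stands at 43% of its change in bond order. The two breaking bonds have made 42% of their change in bond order on average, and at the transition state, C6-N4 and C9-N7 are about equally far along.

The blind forecast that the transition state would be early does not hold: this is a central transition state.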